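`O=[C:4]([CH:6]=[N+:5]=[N-:2])[CH2:1]COC(F)(F)F`

Start with what the drawing alone can tell. C4 is a carbonyl carbon with three partners: its oxygen, C6 and C1. C6 bears one hydrogen and is double-bonded to N5, and N5 is double-bonded to the terminal N2, with a formal plus charge on N5 and a formal minus charge on N2. A diazo group therefore stands right next to the carbonyl. C1 is a methylene group, and behind it come a second methylene group, an ether oxygen and the trifluoromethyl group, none of which has a bond on the list of those that change.

The reaction as drawn is `O=[C:4]([CH:6]=[N+:5]=[N-:2])[CH2:1]COC(F)(F)F>>[N:2]#[N:5].O=[C:4]=[CH:6][CH2:1]COC(F)(F)F`.

The step drawn here, read from left to right, is a Wolff rearrangement.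

Now compare the two sides atom by atom. N2 and N5 leave as dinitrogen, `[N:2]#[N:5]`, so C6-N5 breaks. C1 is attached to C4 on the left and to C6 on the right, so C1-C6 forms and C1-C4 breaks. The other product is `O=[C:4]=[CH:6][CH2:1]COC(F)(F)F`, in which C4 keeps its oxygen and C4-C6 rises to a double bond. N5-N2, drawn double on the left, is drawn triple on the right.

That is as much as the drawing gives, and it leaves the path open. What has to be known? Where does the transition state lie? How high is it? Do the bonds change together or one after the other?

The terms need fixing ahead of any number. What follows is electronic energy at B3LYP-D3(BJ)/def2-SVP in the gas phase wherever nothing else is named, with each barrier counted from the minimum at the reactant end of the path. Bond orders are Wiberg bond orders in the IAO basis.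

Where do the atoms stand near the start of the stretch in which the bonds change? 2% into the stretch of the path in which the bonds change, the electronic energy at B3LYP-D3(BJ)/def2-SVP in the gas phase stands at 17.2 kcal/mol above the minimum at the reactant end of the path; C1-C6 is 2.55 Å long (bond order 0.01), C1-C4 is 1.55 Å long (0.95), C6-N5 is 1.50 Å long (1.13).

The next place to look is the saddle point: where does it lie, and where do the same atoms stand there? The transition state comes at 41% of the stretch of the path in which the bonds change, and judged by how far the bond changes have come, the transition state is central. 41% into the stretch of the path in which the bonds change, the electronic energy at B3LYP-D3(BJ)/def2-SVP in the gas phase stands at 44.9 kcal/mol above the minimum at the reactant end of the path; C1-C6 is 2.21 Å long (bond order 0.19), C1-C4 is 1.60 Å long (0.79), C6-N5 is 2.21 Å long (0.20).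

How high is that climb, and what does a second level of theory make of it? The path's own figure is a barrier in electronic energy above the minimum at the reactant end of the path at B3LYP-D3(BJ)/def2-SVP in the gas phase that comes to 44.9 kcal/mol. Beside it stands a barrier in electronic energy above the minimum at the reactant end of the path at ωB97M-V/def2-TZVP//B3LYP-D3(BJ)/def2-SVP in the gas phase that comes to 34.7 kcal/mol.

That leaves the question of sequence, and a sceptic wants each pair asked about separately. The bond to nitrogen has to be set against each of the two bonds at the migrating carbon. Along the path C6-N5 changes before C1-C6, and along the path C6-N5 changes before C1-C4. Is there a pause anywhere along the way, with one stage ending and another beginning? Along the path the bonds change in one stage. And how does each of the three bonds stand against the length of the stretch, measured at the middle of its own change? C6-N5 reaches half of its change at 18% of the stretch of the path in which the bonds change, C1-C6 reaches half of its change at 64% of that stretch, and C1-C4 reaches half of its change at 62% of that stretch.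

One more place remains to inspect, at the close of the stretch, with the same three bonds in view. 99% into the stretch of the path in which the bonds change, the electronic energy at B3LYP-D3(BJ)/def2-SVP in the gas phase stands at 2.1 kcal/mol below the minimum at the reactant end of the path; C1-C6 is 1.57 Å long (bond order 0.90), C1-C4 is 2.14 Å long (0.09), C6-N5 is 2.93 Å long (0.00). At 99% of that stretch the path is not yet at its end: the energy there lies 21.3 kcal/mol above the minimum at the product end of the path. The step as drawn carries a reaction energy in electronic energy between the minima at the two ends of the path at B3LYP-D3(BJ)/def2-SVP in the gas phase that comes to -23.4 kcal/mol. B3LYP-D3(BJ)/def2-SVP puts this step's reaction energy too high: on the same geometries ωB97M-V/def2-TZVP gives -33.6 kcal/mol.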